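Student: How close can a forecast made from the structures alone come to this step, and how far off is it, item by item?

Tutor: Let us begin with what the forecaster could see, and what not. It had the drawn reaction, `C/[N:8]=[N+:3](\C)[N-:7]C1CC1.C[CH:9]=[CH2:6]>>C[N:8]1[N:3](C)[N:7](C2CC2)[CH2:6][C@H:9]1C`. It also had the bonds that change, the level of the calculation and the medium. The numbers of the calculation stayed hidden from it. As drawn, from left to right, this step is a 1,3-dipolar cycloaddition of an azimine to an alkene. Partner A is `C/[N:8]=[N+:3](\C)[N-:7]C1CC1`, which bears N3, N7 and N8, and partner B is `[CH2:6]=[CH:9]C`, which bears C6 and C9.

Read the structures with me before any reasoning starts. Partner A is a chain of three nitrogens. N3 stands in the middle, with a formal positive charge and a methyl group. N8 at one end is doubly bonded to N3 and bears a methyl group. N7 at the other end has a formal negative charge and bears a cyclopropyl group. Partner B has its double bond between C9 and C6. C9 carries the methyl group, and C6 is the methylene end. Two bonds form, N8-C9 and N7-C6, so a five-membered ring closes. N8-N3 drops to a single bond, and C9-C6 drops to a single bond.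

Now follow the forecaster from those drawings. The forecaster reasoned that the formal negative charge would make N7 the more nucleophilic end. It expected attack at the less substituted carbon C6, and mistakenly took this to give incipient positive character on C9 stabilised by the methyl group, whereas attack by a nucleophile at C6 would build negative character on C9. The forecaster concluded that N7-C6 should be the shorter forming bond and that N8-C9 should be the longer one. The forecaster assumed a high-energy dipole and a strongly exothermic closure of the saturated ring, so the transition state should come early. It pictured both forming bonds still long at that point. The forecaster reasoned that an alkene with no activating group would shape the height of the barrier.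

Now to the calculation, one item at a time. The path runs in one stage. Energy comes next, and it needs a convention: unless the sentence names something else, read every energy as electronic energy at ωB97X-D/def2-TZVP on geometries from B3LYP-D3(BJ)/def2-SVP in the gas phase and every barrier as measured from the complex of the two partners. This step's numbers are for its endo transition state. On the geometries optimised at B3LYP-D3(BJ)/def2-SVP, the saddle point's and those of the minima on both sides, the barrier in electronic energy above the complex of the two partners in the gas phase comes to 14.2 kcal/mol at B3LYP-D3(BJ)/def2-SVP, 14.5 kcal/mol at M06-2X/6-31G(d), 12.6 kcal/mol at PBE0-D3(BJ)/def2-SVP, 15.3 kcal/mol at PBE0-D3(BJ)/def2-TZVP and 19.8 kcal/mol at ωB97X-D/def2-TZVP. The blind forecast of 16.0 kcal/mol for the barrier in electronic energy above the complex of the two partners at ωB97X-D/def2-TZVP//B3LYP-D3(BJ)/def2-SVP in the gas phase turned out 3.8 kcal/mol too low. The step as a whole comes with a reaction energy that comes to -29.8 kcal/mol between the minima at the two ends of the path, in electronic energy at ωB97X-D/def2-TZVP//B3LYP-D3(BJ)/def2-SVP in the gas phase.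

Next, look at what each molecule pays to reach the saddle point. The electronic distortion energy of partner A at B3LYP-D3(BJ)/def2-SVP in the gas phase, 9.8 kcal/mol, and that of partner B, 9.6 kcal/mol, are about the same. The same geometry also has an electronic interaction energy of -12.7 kcal/mol between the two distorted partners at the transition state at B3LYP-D3(BJ)/def2-SVP in the gas phase.

Let us turn to the distances, starting with the bond between the two atoms that each bear a methyl group. The optimised structure has N8-C9 at 2.15 Å at the transition state. The forecast of 2.35 Å for N8-C9 turned out 0.20 Å too long. At the other end of partner A, the saddle point has N7-C6 at 2.09 Å. The forecast of 2.15 Å for N7-C6 turned out 0.06 Å too long, which counts as a hit. For scale, the calculation gives N8-C9 at 1.47 Å at the product end of the path and N7-C6 at 1.46 Å.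

One question remains, the look of the saddle point, and for it charges are IAO charges and bond orders are Wiberg bond orders in the IAO basis, at B3LYP-D3(BJ)/def2-SVP. Start with the two new bonds. The bond order of N8-C9 at the transition state, 0.38, and that of N7-C6, 0.41, are about the same. N8-C9 has covered 38% of the way to its product bond order at the transition state. N7-C6 has covered 42% of the way to its product bond order. N7-C6 and N8-C9 are about equally far along at the transition state, and the structure carries a synchronicity of 0.96 at the transition state. Then look at the bonds within the two molecules, which stand at N8-N3 with a bond order of 1.28 at the transition state, C9-C6 with a bond order of 1.48 and N3-N7 with a bond order of 1.25. The two forming bonds have made 40% of their change in bond order on average. The blind forecast that the transition state would be early does not hold: the transition state is central.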